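The forecaster could see the structures, the bonds that change, the level and the medium. It could see no number of the calculation. I start where it started, with the drawing: `COCc1ccc(/[N:2]=[CH:8]/[C:1](C)=[N+:3]=[N-:5])cc1>>COCc1ccc(-[n:2]2[cH:8][c:1](C)[n:3][n:5]2)cc1`. The step drawn here, read from left to right, is a ring closure of an alpha-diazoimine to a 1,2,3-triazole.

I read the left side atom by atom. N2 carries the aryl ring with its methoxymethyl group, and N2 is double-bonded to C8. C8 bears one hydrogen and is joined to C1. C1 carries the methyl group and the diazo unit, with N3 in the middle and N5 at the end. N3 has the formal positive charge and N5 the formal negative one. The chain N2, C8, C1, N3, N5 holds five atoms, so N2-N5 closes a five-membered ring. On the right side N2 keeps its aryl ring and C1 keeps its methyl group. I commit to that reading and go on.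

The forecaster reasoned that the lone pair on N2 would reach N5 as the chain bends. The aryl ring on N2 was thought to take a little nucleophilicity from that nitrogen. The forecaster judged this effect small because the aryl ring could twist. The forecaster expected an easy closure because the chain would need only a bend and the loss of some conjugation. It reasoned that the gain in the product ring would repay that cost. The forecaster reasoned that a large release of energy would give a transition state resembling the reactant. It judged that the transition state would be early. It reasoned that N2-N5 would still be long at that point.

Now the calculation. I need the energy convention before anything else: the level is M06-2X/def2-TZVP//B3LYP-D3(BJ)/def2-SVP in the gas phase and the energies are given in electronic energy, unless something else is named; a barrier is counted from the minimum at the reactant end of the path. I take the two ends of the path next. The closure has a reaction energy of -23.9 kcal/mol in electronic energy between the minima at the two ends of the path at M06-2X/def2-TZVP//B3LYP-D3(BJ)/def2-SVP in the gas phase. Then the height of the climb. The calculation gives a barrier of 11.1 kcal/mol in electronic energy above the minimum at the reactant end of the path at M06-2X/def2-TZVP//B3LYP-D3(BJ)/def2-SVP in the gas phase. The blind forecast of 12.0 kcal/mol for the barrier in electronic energy above the minimum at the reactant end of the path at M06-2X/def2-TZVP//B3LYP-D3(BJ)/def2-SVP in the gas phase was 0.9 kcal/mol too high, which counts as a hit.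

Next I go to the saddle point itself. It has a single imaginary frequency of 166i cm-1. The optimised structure there has an N2-N5 distance of 2.30 Å at the transition state. The forecast of 2.10 Å for N2-N5 was 0.20 Å too short. The closed ring has an N2-N5 distance of 1.35 Å at the product end of the path.

That leaves the electrons, and how far each bond has come. Charges are IAO charges and bond orders are Wiberg bond orders in the IAO basis, at B3LYP-D3(BJ)/def2-SVP. I look at the two nitrogens at the ends of the closing gap. I set a charge of -0.30 e on N2 at the reactant end of the path beside a charge of -0.27 e on N2 at the transition state. I set a charge of -0.08 e on N5 at the reactant end of the path beside a charge of -0.04 e on N5 at the transition state.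

Now the bonds, one pair at a time. The saddle point has a bond order of 0.29 for N2-N5 and a bond order of 1.22 for C8-C1. The other pair comes to a bond order of 1.64 for N2-C8 and a bond order of 2.23 for N3-N5. N2-N5 has made 19% of its change in bond order. The blind forecast that the transition state would be early holds: the saddle point is early.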